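`O=c1o[cH:4][cH:2][cH:6][cH:7]1.CC/[CH:1]=[CH:5]/[N+](=O)[O-]`

What has to be made and broken between C7, C1, C4 and C5? Here is the step as drawn: `O=c1o[cH:4][cH:2][cH:6][cH:7]1.CC/[CH:1]=[CH:5]/[N+](=O)[O-]>>CC[C@H:1]1[C@@H:7]2C(=O)O[C@@H:4]([CH:2]=[CH:6]2)[C@@H:5]1[N+](=O)[O-]`. The step drawn here, read from left to right, is a Diels-Alder reaction of a 2-pyrone with an alkene.

Take the left side. The pyrone is a six-membered ring of five carbons and one oxygen, with a carbonyl group on a carbon next to that oxygen. Its partner is a nitroalkene: an open chain with a nitro group at one end of its double bond and an ethyl group at the other, the two trans across it. What sits at the four reacting atoms? C4 carries the ring oxygen, C7 the carbonyl carbon, C1 the ethyl group and C5 the nitro group, and each of the four carries one hydrogen.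

Which bonds are new on the right? C7-C1 forms and C4-C5 forms, each joining a pyrone carbon to an alkene carbon. And which are gone? No pair of bonded atoms comes apart. C1-C5 drops to a single bond, C7-C6 drops to a single bond, C2-C4 drops to a single bond, and C6-C2 rises to a double bond. What stands on the right, then? One bicyclic lactone. C7 and C4 are its bridgeheads, linked by three bridges of two atoms each: C1 and C5, C6 and C2, and the carbonyl carbon with the ring oxygen. C1, C7, C4 and C5 are all drawn as defined stereocentres.

Both reaction energies are taken between the separate, relaxed molecules of the two sides, the reactant side's energy being taken off the product side's; everything here is at B3LYP-D3(BJ)/def2-SVP in the gas phase, the geometries and harmonic frequencies too; throughout this class two molecules become one; free energies are for ideal gases at 298.15 K, each species at 1 atm. The correction of this step is +18.4 kcal/mol: its reaction energy is -24.1 kcal/mol in electronic energy and -5.7 kcal/mol in free energy. Two molecules end as one, so free motion has turned into vibration: the entropy term alone comes to +15.1 kcal/mol; the rest of the correction, +3.3 kcal/mol, is zero-point energy and thermal enthalpy. Across all classes, over 22,021 computed steps in which two molecules become one (none larger than 28 non-hydrogen atoms), the median correction is +18.1 kcal/mol, four in five from +16.1 kcal/mol to +19.7 kcal/mol; where no class is known, add 18.1 kcal/mol to the electronic reaction energy and keep a margin of 2.0 kcal/mol. That margin comes from the classes counted, most of them cycloadditions, and does not hold for every class: many steps that join two molecules add only about 15 kcal/mol. The 317 steps counted for this class have their median correction at +18.8 kcal/mol, and four in five of the corrections lie between +18.1 kcal/mol and +19.5 kcal/mol; the step told here stands inside that range. To estimate the reaction energy in free energy of a further step of this class, add 18.8 kcal/mol to its electronic reaction energy and allow 0.7 kcal/mol, that range's farthest reach from its median; both margins are on the correction between the two kinds of energy, neither on the level's own error. On this step, by the count of molecules alone, -24.1 kcal/mol plus 18.1 kcal/mol gives -6.0 kcal/mol, 0.3 kcal/mol from the computed -5.7 kcal/mol: inside the count's margin of 2.0 kcal/mol. With the class known, -24.1 kcal/mol plus 18.8 kcal/mol comes to -5.3 kcal/mol, which leaves 0.4 kcal/mol to the computed -5.7 kcal/mol, inside the class's margin of 0.7 kcal/mol; the nearer estimate is the coarser one.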